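Two bonds have to be made in `C[C:3](=[O:7])[C:10](c1ccccn1)=[C:8]=[O:9].C[C:2]#[CH:1]>>C[c:3]1[o:7][cH:1][c:2](C)[c:8](=[O:9])[c:10]1-c1ccccn1`: O7-C1 and C8-C2. None has to break outright, and the rest of the job is bookkeeping along the atoms in between.

Take the larger partner. It is a ketene: C8 has a double bond to O9 and another to C10. C10 carries a pyridine ring, attached through the carbon next to the ring nitrogen, and a single bond to C3. C3 is the carbonyl carbon of an acetyl group, and O7 is its oxygen. Read along the chain O7, C3, C10, C8 and you get four atoms with double bonds at both ends and a single bond in the middle. O7 and C8 are the two ends, and these are the atoms that have to find new partners.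

The other partner is propyne. C1 is the end carbon and bears the hydrogen, C2 bears the methyl group, and a triple bond joins them. Those two carbons bridge the ends of the chain, so a ring closes. Walk round the product and you pass O7, C1, C2, C8, C10 and C3, then return to O7: a six-membered ring with one oxygen in it, a pyranone.

The electrons have to be reshuffled to get there. O7-C3 drops to a single bond, C3-C10 rises to a double bond, C10-C8 drops to a single bond, and C1-C2 drops to a double bond. O9 remains a carbonyl oxygen on C8, now inside a ring ketone. In the product as drawn, the methyl group on C2 stands beside that ketone, and the hydrogen on C1 stands beside the ring oxygen. C3 keeps its methyl group and C10 keeps its pyridine ring.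

All of this is written as a single step. How high is the barrier to this ring closure?

No structure was relaxed in a solvent: each number there rests on single points at the gas-phase geometries and is set against the gas phase; energies are electronic, at B3LYP-D3(BJ)/def2-SVP, the barrier counted from the complex of the two partners; 0.5 kcal/mol or less counts as about the same. The calculation gives this ring closure a barrier of 22.8 kcal/mol in the gas phase. For acetonitrile, the conductor-like model raises the barrier by 2.0 kcal/mol; SMD raises it by 2.0 kcal/mol. For toluene, the conductor-like model raises the barrier by 1.1 kcal/mol; SMD raises it by 0.8 kcal/mol. In the conductor-like model the barrier comes out 0.9 kcal/mol higher in acetonitrile than in toluene. The charges are IAO charges. The labelled atoms are O7, C3, C10, C8 and O9 of the ketene and C1 and C2 of the alkyne: at them O7-C1 and C8-C2 form, O7-C3, C3-C10, C10-C8 and C1-C2 change order as described, and C8-O9 is drawn double on both sides. Signs aside, the labelled atoms bear 0.19 e less charge at the transition state than at the reactant end of the path. In every 100 steps computed alike whose labelled atoms bear over 0.10 e less charge, signs aside, at the transition state, acetonitrile in the conductor-like model lowers the barrier in 31, raises it in 34 and leaves it about the same in 35: this step belongs to the 34 with the higher barrier; in SMD acetonitrile raises this step's barrier.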